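`C=[C:7]1[C-:5]=[NH+:3]C(=O)[CH:6]1N`

Two single bonds trade places in this step: C6-C5 forms and C6-C7 breaks. The starting structure is `C=[C:7]1[C-:5]=[NH+:3]C(=O)[CH:6]1N`, and what comes out of it is `C=[C:7]=[C:5]1[NH:3]C(=O)[CH:6]1N`.

What does that do to the rings as drawn? In the starting molecule C6 is joined to C7, and C7 to C5, inside a five-membered ring that also holds N3 and the carbonyl carbon. Once C6 lets go of C7 and takes hold of C5, C7 is pushed out of the ring. The product ring is four-membered. C7 now stands outside it, with a double bond on either side, one to C5 and one to the terminal methylene carbon.

What becomes of the formal charges? The starting structure is drawn with a negative charge on C5 and a positive charge on N3. The product is drawn with neither. The bond N3-C5 drops to a single bond, and C5-C7 rises to a double bond.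

Which atoms make up the ring at the saddle point? C6 moves from C7 to the neighbouring C5, so these three labelled atoms close a three-membered ring there. N3 is outside that ring, and with it the changing bond to C5.

Which convention do the energies carry? Here the level is B3LYP-D3(BJ)/def2-SVP in the gas phase and the energies are given in electronic energy, unless something else is named; a barrier is counted from the minimum at the reactant end of the path.

How high is the barrier for this shift of C6, and what do the other levels make of it? In the calculation, keeping the structures of the saddle point and of the minima on both sides as B3LYP-D3(BJ)/def2-SVP gave them, the barrier in electronic energy above the minimum at the reactant end of the path in the gas phase is 55.0 kcal/mol at B3LYP-D3(BJ)/def2-SVP, 54.7 kcal/mol at B3LYP/def2-SVP, 58.0 kcal/mol at M06-2X/def2-TZVP and 60.2 kcal/mol at ωB97M-V/def2-TZVP.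

What is the energy difference between the two ends of the path? The geometry's own level yields a reaction energy in electronic energy between the minima at the two ends of the path at B3LYP-D3(BJ)/def2-SVP in the gas phase that comes to -5.9 kcal/mol. Leaving out the dispersion term, one obtains a reaction energy in electronic energy between the minima at the two ends of the path at B3LYP/def2-SVP//B3LYP-D3(BJ)/def2-SVP in the gas phase that comes to -7.6 kcal/mol. The next level returns a reaction energy in electronic energy between the minima at the two ends of the path at M06-2X/def2-TZVP//B3LYP-D3(BJ)/def2-SVP in the gas phase that comes to -4.8 kcal/mol. The remaining one has a reaction energy in electronic energy between the minima at the two ends of the path at ωB97M-V/def2-TZVP//B3LYP-D3(BJ)/def2-SVP in the gas phase that comes to -2.3 kcal/mol.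

How far does each barrier stand from that of the geometry's own level? For the level that shares its basis set, set against B3LYP-D3(BJ)/def2-SVP, B3LYP/def2-SVP//B3LYP-D3(BJ)/def2-SVP moves the barrier, counted from the minimum at the reactant end of the path, by 0.3 kcal/mol, which counts as about the same, both in electronic energy in the gas phase. Next in the same order, set against B3LYP-D3(BJ)/def2-SVP, M06-2X/def2-TZVP//B3LYP-D3(BJ)/def2-SVP raises the barrier, counted from the minimum at the reactant end of the path, by 2.9 kcal/mol, both in electronic energy in the gas phase. Finally, set against B3LYP-D3(BJ)/def2-SVP, ωB97M-V/def2-TZVP//B3LYP-D3(BJ)/def2-SVP raises the barrier, counted from the minimum at the reactant end of the path, by 5.2 kcal/mol, both in electronic energy in the gas phase.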